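`C[S@@:4](=[O:6])[C@H:1]1CC[CH2:3]1`

Notes to self on the sulfoxide elimination, bonds up front. One bond forms: H3-O6. Two bonds break: H3-C3 and C1-S4. On top of that, C3-C1 rises to a double bond and S4-O6 drops to a single bond. The whole thing written out with labels is `C[S@@:4](=[O:6])[C@H:1]1CC[CH2:3]1>>C[S:4][OH:6].C1C[CH:3]=[CH:1]1`.

Reading the reactant `C[S@@:4](=[O:6])[C@H:1]1CC[CH2:3]1`: S4 carries a methyl group, the oxygen O6, and the ring carbon C1. C1 belongs to a four-membered carbon ring, and C3 is its ring neighbour, bearing H3. The atoms involved form a chain: O6 on S4, S4 on C1, C1 on C3, C3 on H3. When H3 ends up on O6, sulfur and oxygen leave as one fragment, `CSO`, and the ring is left as `[CH:3]1=[CH:1]CC1`, still four carbons, now with the double bond where C1 and C3 sit.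

Questions to carry along the path. Where do the atoms stand at the start of the bond-changing stretch, and what is the energy there? How does the hydrogen sit between C3 and O6 near the middle? Where does the transition state lie? Do the three bonds change as a group or one by one? How high is the barrier, and what does a second level make of it?

Conventions, so I do not mix things up when I reread this: energies are given in electronic energy at B3LYP-D3(BJ)/def2-SVP in the gas phase, unless something else is named, and a barrier is counted from the minimum at the reactant end of the path. Also, by bond order is meant the Wiberg bond order in the IAO basis.

Start of the stretch. The things to look at are the gap from H3 to O6 and the state of the link from carbon to sulfur. The calculation finds that at 1% of the stretch of the path in which the bonds change the electronic energy at B3LYP-D3(BJ)/def2-SVP in the gas phase is 4.9 kcal/mol above the minimum at the reactant end of the path, with H3-O6 at 2.03 Å (bond order 0.04), H3-C3 at 1.10 Å (0.90), C1-S4 at 1.98 Å (0.78).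

Next thing to watch is the hydrogen itself, which has two possible partners, C3 and O6, so the two distances to it are worth reading side by side, along with the sulfur end. In the optimised path, at 50% of that stretch the energy is 26.6 kcal/mol, with H3-O6 at 1.37 Å (bond order 0.31), H3-C3 at 1.24 Å (0.58), C1-S4 at 2.42 Å (0.46).

Now the location of the top. According to the computed path, the transition state comes at 54% of the stretch of the path in which the bonds change. As a label for that position, judged by how far the bond changes have come, the transition state is central.

Then the question of sequence among the three bonds. For each bond there is a point at which its change is at the midway mark. For the hydrogen end, H3-O6 reaches half of its change at 53% of the stretch of the path in which the bonds change, and H3-C3 reaches half of its change at 53% of that stretch. For the sulfur end, C1-S4 reaches half of its change at 52% of that stretch. At the top itself, H3-O6, H3-C3 and C1-S4 are about equally far along at the transition state. On the overall form of the profile, the path has a single stage.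

Finally the height. The path's own top corresponds to a 27.5 kcal/mol barrier in electronic energy above the minimum at the reactant end of the path at B3LYP-D3(BJ)/def2-SVP in the gas phase. On the same geometries, the second level yields a 39.8 kcal/mol barrier in electronic energy above the minimum at the reactant end of the path at ωB97M-V/def2-TZVP//B3LYP-D3(BJ)/def2-SVP in the gas phase.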